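I begin with the azide, `CS(=O)(=O)[N:9]=[N+:8]=[N-:1]`. N9 carries the sulfonyl group with its methyl, N8 is the central atom of the chain, and N1 is the bare end. Now the alkyne, `CCO[C:5]#[CH:4]`. C5 carries the ethoxy group and C4 carries a hydrogen. I write the whole step down: `CS(=O)(=O)[N:9]=[N+:8]=[N-:1].CCO[C:5]#[CH:4]>>CCO[c:5]1[n:1][n:8][n:9](S(C)(=O)=O)[cH:4]1`. As drawn, from left to right, this step is a 1,3-dipolar cycloaddition of an azide to an alkyne. Two bonds form, N9-C4 and N1-C5. The product holds a five-membered ring. The sulfonyl group stays on N9 and the ethoxy group stays on C5.

So I have one saddle point to think about. How high is it? In which kind of energy do I quote it? From which zero do I count it? I fix the convention before any number: energies are given in electronic energy at ωB97M-V/def2-TZVP//B3LYP-D3(BJ)/def2-SVP in the gas phase and a barrier is counted from the separated molecules, unless something else is named. For this step the calculation finds a barrier that comes to 22.5 kcal/mol in electronic energy above the separated molecules at ωB97M-V/def2-TZVP//B3LYP-D3(BJ)/def2-SVP in the gas phase.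

I take the kinds of energy in turn, beginning with zero-point energy. With that term the step has a barrier that comes to 23.2 kcal/mol in electronic energy with zero-point energy above the separated molecules at ωB97M-V/def2-TZVP//B3LYP-D3(BJ)/def2-SVP in the gas phase. The enthalpy of activation is the heat content of the saddle point minus that of the starting point, vibrational terms included. Here I get a barrier that comes to 22.7 kcal/mol in enthalpy above the separated molecules at ωB97M-V/def2-TZVP//B3LYP-D3(BJ)/def2-SVP in the gas phase. Next the step has a barrier that comes to 35.8 kcal/mol in free energy (harmonic, 1 atm) above the separated molecules at ωB97M-V/def2-TZVP//B3LYP-D3(BJ)/def2-SVP in the gas phase. I check that step at the geometry level as well: going from electronic energy to free energy (harmonic, 1 atm) at B3LYP-D3(BJ)/def2-SVP in the gas phase raises the barrier, counted from the separated molecules, by 13.3 kcal/mol. Then I change the treatment of the low modes. That gives a barrier that comes to 36.6 kcal/mol in free energy (low modes after Grimme, 1 atm) above the separated molecules at ωB97M-V/def2-TZVP//B3LYP-D3(BJ)/def2-SVP in the gas phase. The standard state is my last switch. With harmonic modes I now have a barrier that comes to 33.9 kcal/mol in free energy (harmonic, 1 M) above the separated molecules at ωB97M-V/def2-TZVP//B3LYP-D3(BJ)/def2-SVP in the gas phase. With the low modes treated as before, I have a barrier that comes to 34.7 kcal/mol in free energy (low modes after Grimme, 1 M) above the separated molecules at ωB97M-V/def2-TZVP//B3LYP-D3(BJ)/def2-SVP in the gas phase.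

Where does the count begin? So far I have started from the separated molecules. The two partners also form a complex, and that minimum stands at the reactant end of the path. Counted from there, the step has a barrier that comes to 27.1 kcal/mol in electronic energy above the complex of the two partners at ωB97M-V/def2-TZVP//B3LYP-D3(BJ)/def2-SVP in the gas phase. I repeat this for free energy and find a barrier that comes to 29.2 kcal/mol in free energy (harmonic, 1 atm) above the complex of the two partners at ωB97M-V/def2-TZVP//B3LYP-D3(BJ)/def2-SVP in the gas phase. Now I turn to the gap between the two zeros. Counted from the complex of the two partners the barrier in electronic energy at B3LYP-D3(BJ)/def2-SVP in the gas phase is 8.5 kcal/mol higher than counted from the separated molecules. Keep basis-set superposition in mind: with a double-zeta basis, partners that sit close use each other's basis functions, so the complex and the saddle point both come out a few kcal/mol too low relative to the separated molecules.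

One question remains: where does the step lead? The step has a reaction energy of -68.6 kcal/mol in electronic energy between the minima at the two ends of the path at ωB97M-V/def2-TZVP//B3LYP-D3(BJ)/def2-SVP in the gas phase. The geometry method gives a reaction energy of -66.5 kcal/mol in electronic energy between the minima at the two ends of the path at B3LYP-D3(BJ)/def2-SVP in the gas phase.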